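A: Let us read the structures as drawn. The reactant is `CCC(=O)/C=C(\C)N`, with labels `C/[C:7](N)=[CH:5]\[C:6](=O)[CH2:4]C`. C6 is a carbonyl carbon that carries the ethyl group through its methylene carbon C4. C5 bears one hydrogen and is joined to C6 and to C7. C7 carries a methyl group and an amino group.

B: And the product?

A: `C[C:7](N)([CH:5]=[C:6]=O)[CH2:4]C`. C7 now holds four substituents: methyl, amino, C5 and the ethyl group. C6 keeps its oxygen and is doubly bonded to C5.

B: Then the ethyl group moves from one end of the three-carbon unit to the other.

A: Yes. C4-C6 breaks and C4-C7 forms. In the drawing, C7-C5 drops to a single bond. Likewise C6-C5 rises to a double bond. The reacting atoms C4, C6, C5 and C7 form a ring of four atoms at the transition state.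

B: What would somebody say who had only these drawings?

A: The forecaster reasoned that a saturated carbon has neither a lone pair nor a pi system to support the bridging position. It expected a very high barrier for that reason. The forecaster judged that the product gives up the conjugation of the starting material, so the step should cost energy. From that cost it expected a late transition state.

B: And the sequence of the two bonds to C4?

A: The forecaster thought that the carbonyl oxygen would take up the change at C6 as the ethyl group leaves. It expected the bond to C6 to loosen first and C4 to engage C7 afterwards. All of this was expected to happen in a single stage.

B: Before any number, the conventions.

A: On the energies: unless something else is named, an energy here is an electronic energy at B3LYP-D3(BJ)/def2-SVP in the gas phase, and a barrier is counted from the minimum at the reactant end of the path. On the bonds: by bond order is meant the Wiberg bond order in the IAO basis, by charge the IAO charge.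

B: Where is the top of the path, and where does C4 stand between its two partners there?

A: At the summit the migrating carbon is held on both sides: 40% into the stretch of the path in which the bonds change, the electronic energy at B3LYP-D3(BJ)/def2-SVP in the gas phase stands at 66.8 kcal/mol above the minimum at the reactant end of the path; C4-C7 is 2.28 Å long (bond order 0.31), C4-C6 is 2.05 Å long (0.43).

B: How high is that as a barrier?

A: The calculation finds a barrier in electronic energy above the minimum at the reactant end of the path at B3LYP-D3(BJ)/def2-SVP in the gas phase that comes to 66.8 kcal/mol. A single-point energy on the same geometry gives a barrier in electronic energy above the minimum at the reactant end of the path at ωB97M-V/def2-TZVP//B3LYP-D3(BJ)/def2-SVP in the gas phase that comes to 68.9 kcal/mol.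

B: How does the height stand against the forecast?

A: The blind forecast of 60.0 kcal/mol for the barrier in electronic energy above the minimum at the reactant end of the path at B3LYP-D3(BJ)/def2-SVP in the gas phase lies 6.8 kcal/mol under the calculated value.

B: And the place of the summit?

A: As for its position, the blind forecast that the transition state would be late does not hold: judged by how far the bond changes have come, the transition state is central.

B: Now look at the product end. What is left between C4 and C6, and what has C7 received?

A: Close to the end of the bond changes, 99% into the stretch of the path in which the bonds change, the electronic energy at B3LYP-D3(BJ)/def2-SVP in the gas phase stands at 31.4 kcal/mol above the minimum at the reactant end of the path; C4-C7 is 1.77 Å long (bond order 0.89), C4-C6 is 2.48 Å long (0.02).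

B: Is there any stop on the way between those points?

A: On the shape of the path, the blind forecast that the path would run in one stage holds: the path runs in one stage.

B: That leaves the sequence of the two bonds to C4.

A: The forecast that C4-C6 would change before C4-C7 along the path has the numbers leaning for it: they put the breaking of C4-C6 ahead, though not by enough on every measure for a firm call.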